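A: How high is the barrier for this gold step?

B: Take the drawing first: `[Au+:7]<-1(<-[C:2](c2c3[C@@H]4[C@H]([C@@H]5CC[C@@H]([C@]5(CC4)C)O)CCc3ccc(=[O:5])c2[NH2:6])#[C:1]1C)<-[C:4]1N(CCN1c1c(cc(cc1C)C)C)c1c(C)cc(C)cc1C>>[Au:7](<-[C:4]1N(c2c(cc(cc2C)C)C)CCN1c1c(C)cc(cc1C)C)[C:2]1c2c([NH2+:6][C:1]=1C)c(=[O:5])ccc1CC[C@@H]3[C@@H](c12)CC[C@]1([C@H]3CC[C@@H]1O)C`. Energies and geometries were taken from a neural network potential named OrbMol v2.

A: What sits on the metal at the start?

B: The ligands of Au7 at the start include a dimesityl imidazolidinylidene carbene. The alkyne C1-C2 is the other partner, held side-on, with a methyl group on C1. C2 is bonded to a ring that also carries the amine N6, with H6 on it, and the carbonyl O5. Further carbocycles are fused to that ring, and they end in a hydroxyl group.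

A: And what happens between the two drawings?

B: By the drawing, C1-N6 forms while Au7-C1 breaks. What happens here is the closure of a five-membered ring by a neighbouring heteroatom on a gold-bound alkyne. The new ring takes in C1, C2 and N6. This is a single step of the cycle, from a complex taken as formed. The system bears one positive charge overall, and the counterion was left out.

A: What did the forecast rest on?

B: The forecaster saw the structures, the type of step, the method and a remark on the start, and no number. The forecaster judged the carbene a strong, bulky donor that held gold firmly, left the metal a moderate pi acid and favoured slippage toward C2, with C1 taking the nitrogen. It reasoned that the methyl on C1 helped by stabilising developing positive charge there, at the price of some crowding. It expected N6 to be a weakened nucleophile, its lone pair partly delocalised into a ring made electron-poor by O5, and it judged the strong bending of the linear alkyne awkward, which together argued for a moderate barrier. It reasoned that the ammonium-like nitrogen, with conjugation lost and no proton yet shed, cost energy, while the new carbon-nitrogen sigma bond, the gold-vinyl bond and a hydrogen bond to O5 paid that cost back. In the gas phase, it judged, the charge merely relocated, and it expected a step roughly thermoneutral and slightly uphill. From that it expected a fairly late saddle point, with Au7-C1 stretched as gold slipped onto C2.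

A: And what did the calculation find?

B: OrbMol v2 aims to copy ωB97M-V/def2-TZVPD, and a small network taught at that level on like steps corrected the electronic energies. Zero-point energy is left out of the electronic energies. Numbers mean gas-phase electronic energy, measured from the starting minimum. The step needs a climb of 24.7 kcal/mol to the saddle point, with 35.2 kcal/mol for the reverse step. One initial conformer stands behind the barrier. Counted from the start, the final form is 10.5 kcal/mol lower.

A: How did the forecaster fare on those energies?

B: On the barrier the forecaster named 15.0 kcal/mol, which is 9.7 kcal/mol too low. For the end minus the start the forecast was 2.0 kcal/mol, 12.5 kcal/mol too high.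

A: What do the ring-forming atoms do?

B: At the top C1-N6 is 2.06 Å, at the finish 1.48 Å. C2-C1 moves from 1.23 Å at the outset to 1.27 Å at the top and to 1.34 Å at the finish. The angle Au7-C2-C1 runs from 68° at the outset to 94° at the top and to 119° at the finish.

A: And the metal?

B: Au7-C1 stands at 2.54 Å at the top, against 2.20 Å at the outset and 2.96 Å at the finish. Au7-C2 measures 2.12 Å at the top, against 2.36 Å at the outset and 2.06 Å at the finish. Au7-C4 goes from 2.03 Å through 2.04 Å at the top to 2.05 Å. The angle C4-Au7-C2 is 163° at the top and 171° at the finish.

A: What becomes of H6?

B: The distance H6···O5 runs from 2.1 Å at the outset to 2.2 Å at the top and to 2.5 Å at the finish.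

A: And the forecast distances?

B: On C1-N6 in the transition state the forecaster named 2.00 Å, which is 0.06 Å too short. On Au7-C1 at the transition state the forecaster named 2.65 Å, which is 0.11 Å too long.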